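Let us read this case off the drawing, you and I. One molecule is `C=C[C:1]#[N+:5][O-:9]`. C1 carries a vinyl group on one side and is triply bonded to N5 on the other; N5 bears the formal positive charge and O9 the formal negative one. The other molecule is `O=C1C=C(Br)C(=O)[CH:2]=[CH:8]1`, a six-membered ring with two carbonyl groups and two ring double bonds. Where is the bromine? It stands on the double bond that does not react. The reacting double bond is C2-C8, each end carries one hydrogen, and each end is joined to a carbonyl carbon. C2 is the end next to the carbonyl group that also adjoins the bromine-bearing carbon; C8 is next to the other carbonyl group.

What must happen to reach `C=C[C:1]1=[N:5][O:9][C@@H:8]2C(=O)C=C(Br)C(=O)[C@H:2]12`? C1-C2 forms and O9-C8 forms. C1-N5 drops to a double bond, and C2-C8 drops to a single bond. At the saddle point the reacting atoms C1, N5, O9, C8 and C2 form a ring of five atoms. In the product the vinyl group still stands on C1, and C2 and C8 have become the two stereocentres shared by the rings.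

The saddle point and the minima on both sides were optimised at B3LYP-D3(BJ)/def2-SVP in the gas phase; each further level is a single point on those geometries. You need a convention before any energy: unless something else is named, an energy here is an electronic energy at B3LYP-D3(BJ)/def2-SVP in the gas phase, and a barrier is counted from the separated molecules.

How high is the climb from the two separate molecules? For the geometry's own level the calculation gives a barrier of 4.0 kcal/mol in electronic energy above the separated molecules at B3LYP-D3(BJ)/def2-SVP in the gas phase. And what does the ring closure release? The same level has a -35.1 kcal/mol reaction energy in electronic energy between the separate, relaxed molecules of the two sides at B3LYP-D3(BJ)/def2-SVP in the gas phase.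

Now ask what a different name on the level does to these two numbers. Take the other basis sets in turn. On the same geometries you get a barrier of 2.7 kcal/mol in electronic energy above the separated molecules at B3LYP-D3(BJ)/6-31G(d)//B3LYP-D3(BJ)/def2-SVP in the gas phase. As for the shift, set against B3LYP-D3(BJ)/def2-SVP, B3LYP-D3(BJ)/6-31G(d)//B3LYP-D3(BJ)/def2-SVP lowers the barrier, counted from the separated molecules, by 1.3 kcal/mol, both in electronic energy in the gas phase. Beside it stands a -38.2 kcal/mol reaction energy in electronic energy between the separate, relaxed molecules of the two sides at B3LYP-D3(BJ)/6-31G(d)//B3LYP-D3(BJ)/def2-SVP in the gas phase.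

Next in the row you find a barrier of 7.6 kcal/mol in electronic energy above the separated molecules at B3LYP-D3(BJ)/def2-TZVP//B3LYP-D3(BJ)/def2-SVP in the gas phase. Here, set against B3LYP-D3(BJ)/def2-SVP, B3LYP-D3(BJ)/def2-TZVP//B3LYP-D3(BJ)/def2-SVP raises the barrier, counted from the separated molecules, by 3.6 kcal/mol, both in electronic energy in the gas phase. Its companion is a -30.6 kcal/mol reaction energy in electronic energy between the separate, relaxed molecules of the two sides at B3LYP-D3(BJ)/def2-TZVP//B3LYP-D3(BJ)/def2-SVP in the gas phase.

What remains? One level with a different functional in its name, which comes out with a barrier of 7.9 kcal/mol in electronic energy above the separated molecules at M06-2X/6-31G(d)//B3LYP-D3(BJ)/def2-SVP in the gas phase. The two sides are then linked by a -44.2 kcal/mol reaction energy in electronic energy between the separate, relaxed molecules of the two sides at M06-2X/6-31G(d)//B3LYP-D3(BJ)/def2-SVP in the gas phase. For the shift of this one, set against B3LYP-D3(BJ)/def2-SVP, M06-2X/6-31G(d)//B3LYP-D3(BJ)/def2-SVP raises the barrier, counted from the separated molecules, by 3.9 kcal/mol, both in electronic energy in the gas phase. Outside that comparison, ωB97M-V/def2-TZVP, which benchmarks usually find more accurate, gives this step a reaction energy of -42.0 kcal/mol on the same geometries. ωB97M-V/def2-TZVP also gives this step a barrier of 8.8 kcal/mol, though it may overshoot there.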